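`C=C/[CH:5]=[N+:2](/C)[CH2-:4].C[Se][CH:1]=[CH2:6]>>C=C[C@H:5]1[N:2](C)[CH2:4][CH2:6][C@H:1]1[Se]C`

`C/[N+:2]([CH2-:4])=[CH:5]/[C:7](C)=O.C[Se][CH:1]=[CH2:6]>>C[Se][C@H:1]1[C@@H:5]([C:7](C)=O)[N:2](C)[CH2:4][CH2:6]1`

Taken from left to right as drawn, the one reaction is a 1,3-dipolar cycloaddition of an azomethine ylide to an alkene and so is the other.

Same in the vinyl member and the acetyl member: the left-hand side holds two molecules, an azomethine ylide with the chain C5, N2, C4 and a methyl on N2, and an alkene with C1 double-bonded to C6 and a methylseleno group on C1. The right-hand side is one molecule with a five-membered ring, running C5, N2, C4, C6, C1 and back to C5. Two bonds are new there: C5-C1 forms, and C4-C6 forms. C5-N2 drops to a single bond. C1-C6 drops to a single bond. The formal plus charge on N2 and the formal minus charge on C4 are gone as well, and the right-hand side has no formal charges drawn.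

Now the one change. The vinyl member carries a vinyl group on C5; the acetyl member carries an acetyl group there, bound through its carbonyl carbon C7. Either way the group sits directly on an atom whose bonds change. On the left-hand side, C5 is the carbon double-bonded to N2. On the right-hand side, C5 is the ring carbon bonded to N2 and C1.

One definition serves both members: right-hand side less left-hand side, taken between the separate, relaxed molecules of the two sides; the same structures, those optimised in the gas phase, are used in both media; which member has the lower, that is the more negative, reaction energy is said only for differences above 1.0 kcal/mol; what is compared throughout is the electronic reaction energy at B3LYP-D3(BJ)/def2-SVP.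

Taken in the gas phase, the reaction energy is -58.5 kcal/mol in the vinyl member's case and -51.4 kcal/mol in the acetyl member's: a difference of 7.1 kcal/mol, and the vinyl member lies lower.

In a conductor-like polarizable continuum model of toluene the reaction energy of the vinyl member is -56.7 kcal/mol and that of the acetyl member -48.7 kcal/mol, so that the vinyl member lies 8.0 kcal/mol lower.

The difference, the acetyl member's reaction energy less the vinyl member's, is what a formal exchange would cost or give: the acetyl member's reaction forwards together with the vinyl member's backwards.

Between the gas phase and the conductor-like model of toluene the shifts in reaction energy are +1.8 kcal/mol for the vinyl member, +2.7 kcal/mol for the acetyl member; the difference between the two changes by 0.9 kcal/mol, from +7.1 kcal/mol to +8.0 kcal/mol.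

For 381 pairs from 354 reactions of the class, by size, reaction energies shift by 2.3 kcal/mol in the median and differences change by 0.3 kcal/mol; eight in ten differences change by no more than 0.5 kcal/mol; ranking is possible in the gas phase for 298 pairs: in the conductor-like model of toluene the ranking comes out the same in 288, opposite in none, too close to call in 10; that count includes this pair.

If the pair is a new one of this class, the difference in the gas phase is kept as the estimate in the conductor-like model of toluene, with 0.5 kcal/mol either way covering eight cases out of ten; the ranking is kept in 288 of 298 ranked pairs; one reaction energy alone shifts by 2.3 kcal/mol in the median, at least double the 0.3 kcal/mol of a difference; what is measured is the change of medium, not the error of the continuum model.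

In this pair the difference changes by 0.9 kcal/mol, outside the rule's 0.5 kcal/mol; the vinyl member stays the lower member, in the gas phase and in the conductor-like model of toluene.

How often such an estimate holds was counted on some computed cases of the class; for further cases it may hold less often.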